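What sits at the reacting atoms? The reactant `C[CH:2]([CH3:7])[CH:3]=O` is isobutyraldehyde, one molecule with a branched carbon, C2. C2 bears a hydrogen, a methyl group, a second methyl group whose carbon is C7, and the formyl carbon C3. C3 bears a doubly bonded oxygen and a hydrogen of its own. C7 bears three hydrogens, and one of them is H7. Drawn whole, the step is `C[CH:2]([CH:3]=O)[CH3:7]>>C[CH:2]=[CH2:7].O=[CH2:3]`.

Sorted by what happens to the bonds, this step stands with steps that start from one molecule, from two public data sets, recomputed alike, in which likewise a carbon-hydrogen bond forms, a carbon-carbon bond breaks, a carbon-hydrogen bond breaks and a carbon-carbon single bond becomes a double bond. The sorting looks at the changing bonds and at which of them share an atom, at nothing beyond in the molecule; the members hold up to 10 non-hydrogen atoms.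

Which bonds change, and between which atoms? C7-H7 breaks and H7 goes over to C3, where C3-H7 forms. C2-C3 breaks, which parts the molecule in two. C7-C2 rises to a double bond. At the saddle point, the reacting atoms C2, C3, H7 and C7 form a ring of four atoms.

What is new in the products? The fragment with C3 is formaldehyde `[CH2:3]=O`, and C3 now bears the former H7 where it bore C2. The fragment with C2 and C7 is propene `[CH2:7]=[CH:2]C`: C2 now bears one hydrogen and the methyl group, and C7 bears two hydrogens.

Both barriers are electronic energies in the gas phase, counted from the minimum at the reactant end of the path, on geometries from B3LYP-D3(BJ)/def2-SVP.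

+1.4 kcal/mol: by so much this step's barrier moves from B3LYP-D3(BJ)/def2-SVP, 79.5 kcal/mol, to ωB97M-V/def2-TZVP, 80.9 kcal/mol. Of its class 309 steps are computed alike: for them that move has a median of +2.7 kcal/mol, and eight of ten lie between +0.1 kcal/mol and +5.4 kcal/mol: this step lies inside that span. The barrier at ωB97M-V/def2-TZVP of a next step computed alike is estimated by its barrier at B3LYP-D3(BJ)/def2-SVP with the class's median added, give or take 2.7 kcal/mol: the sum lay that near in eight of ten or more of the steps counted. This step itself: 79.5 kcal/mol at B3LYP-D3(BJ)/def2-SVP against 80.9 kcal/mol at ωB97M-V/def2-TZVP, 1.4 kcal/mol apart; with the median added 82.2 kcal/mol, 1.3 kcal/mol apart: within the allowance. This step belongs to the 309 steps counted.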